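On seeing `Fc1ccc([C:5]#[N+:1][CH2-:9])cc1.CC(C)[C:2]#[CH:7]>>CC(C)[C:2]1=[CH:7][CH2:9][N:1]=[C:5]1c1ccc(F)cc1`, the forecaster thought of C9 as the end of the dipole that should carry the negative charge. As drawn, from left to right, this step is a 1,3-dipolar cycloaddition of a nitrile ylide to an alkyne. Partner A is `[CH2-:9][N+:1]#[C:5]c1ccc(F)cc1`, which bears N1, C5 and C9, and partner B is `[CH:7]#[C:2]C(C)C`, which bears C2 and C7. The drawing fixes what has to happen. Two bonds form, C5-C2 and C9-C7. The product as drawn holds a five-membered ring, with the fluorophenyl ring on one carbon and the isopropyl group on its neighbour. What has to be known beyond the drawing? Three things: how long each new bond is at the transition state, how far the step has come there, and how high the barrier stands.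

The forecaster took C9 for the nucleophilic end, probably mistakenly, since in such a nitrile ylide that is usually the nitrile carbon C5, and reasoned that C9 should attack the terminal alkyne carbon C7. It thought that C9-C7 would be well advanced at the transition state. The forecaster expected C5-C2 to stay long because the fluorophenyl ring on C5 would have to approach the isopropyl group on C2. It argued, from the polarity it had assumed, that the electronic match at this end would be weaker. The distance C9-C7 should therefore be clearly the shorter of the two. The forecaster reasoned that a strongly exergonic step should reach its transition state early, with both forming bonds still long. For the barrier, the forecaster judged that a plain alkyne should be only a modest acceptor. It reasoned that dipoles of this type should react readily even so. It argued that bending the linear dipole would cost energy, and that the free energy would add the usual tightening penalty.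

Those are expectations, so each has to be tested on its own, and the geometry comes first. How long is the new bond at the ylide carbon? The calculation has C9-C7 measuring 2.42 Å at the transition state. The forecast of 2.25 Å for C9-C7 is 0.17 Å shorter than the calculated value. Next comes the bond at the carbon that bears the fluorophenyl ring, where the computed structure has C5-C2 measuring 2.51 Å. The forecast of 2.55 Å for C5-C2 is 0.04 Å longer than the calculated value and counts as a hit. Setting the two side by side, C5-C2 at the transition state, 2.51 Å, is longer than C9-C7, 2.42 Å. What distance must each of them reach in the ring? The optimised product has C5-C2 measuring 1.50 Å at the product end of the path and C9-C7 measuring 1.50 Å.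

Does a distance say how much bond is there? For that a bond order is needed. The bond orders are of Wiberg's kind, in the IAO basis and the charges are IAO charges, at B3LYP-D3(BJ)/def2-SVP. The saddle point carries a C5-C2 bond order of 0.20 at the transition state and a C9-C7 bond order of 0.22. The bond order of C5-C2 at the transition state, 0.20, and that of C9-C7, 0.22, are about the same. What of the bonds inside the two partners? There the computed structure has a C2-C7 bond order of 2.64 at the transition state and a C9-N1 bond order of 1.48. Bond orders at one point still leave open how much of the whole change has happened. C5-C2 stands at 19% of its change in bond order, and C9-C7 stands at 22% of its change in bond order. C9-C7 and C5-C2 are about equally far along at the transition state. On average the two forming bonds stand at 20% of their change in bond order at the transition state. The path runs in one stage. Where on the path, then, does the saddle point stand? The blind forecast that the transition state would be early holds: the saddle point is early.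

Only now does energy enter, and a number is worth nothing until its terms are stated. Here the level is B3LYP-D3(BJ)/def2-TZVP//B3LYP-D3(BJ)/def2-SVP in the gas phase, energies are told in free energy (low modes after Grimme, 1 M) and a barrier is measured from the complex of the two partners, save where something else is named. How much does the whole step release? The calculation assigns it a -71.7 kcal/mol reaction energy between the minima at the two ends of the path, in free energy (low modes after Grimme, 1 M) at B3LYP-D3(BJ)/def2-TZVP//B3LYP-D3(BJ)/def2-SVP in the gas phase. What does it cost to bend the partners into their saddle-point shapes, and what comes back from their contact? The 10.2 kcal/mol of electronic energy to distort partner A, the 7.5 kcal/mol of electronic energy to distort partner B and the electronic interaction energy of -11.7 kcal/mol between them add up to the barrier of 6.0 kcal/mol in electronic energy above the separated molecules at B3LYP-D3(BJ)/def2-SVP in the gas phase. One question is left, the height of the climb from the complex. The calculation arrives at a barrier that comes to 14.4 kcal/mol above the complex of the two partners, in free energy (low modes after Grimme, 1 M) at B3LYP-D3(BJ)/def2-TZVP//B3LYP-D3(BJ)/def2-SVP in the gas phase. The blind forecast of 14.0 kcal/mol for the barrier in free energy (low modes after Grimme, 1 M) above the complex of the two partners at B3LYP-D3(BJ)/def2-TZVP//B3LYP-D3(BJ)/def2-SVP in the gas phase lies 0.4 kcal/mol under the calculated value and counts as a hit. For steps of this kind the more reliable ωB97M-V/def2-TZVP puts the reaction energy about 10 kcal/mol lower than B3LYP-D3(BJ)/def2-TZVP does, which would make it about -82 kcal/mol in free energy for this step.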